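We start by putting the step on the board: `[H]/N=[C:3](N)\[N:4]=[C:5](\C)[CH:8]=O>>C[C:5]#[N:4].[H]/N=[C:3](\N)[CH:8]=O`.

The forecaster thought of a four-centre exchange on seeing these structures: the formyl carbon C8 would migrate from C5 to C3. Let us read the drawing slowly before we follow that thought. In the reactant N4 bridges C3 and C5. C3 carries an amino group and an imine nitrogen. C5 carries the methyl group and the formyl carbon C8. Across the arrow, C3-C8 forms, while C5-C8 and C3-N4 break, and C5-N4 rises to a triple bond. The methyl group, C5 and N4 therefore leave as a small nitrile. The formyl carbon stays behind on C3, which keeps its two other nitrogens. At the transition state the reacting atoms C3, N4, C5 and C8 make a ring of four atoms.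

Now the forecaster's reasoning. The forecaster reasoned that C8 would be electrophilic as a carbonyl carbon, and that C3 would be electrophilic too. It thought that joining two such carbons would be unfavourable. The forecaster judged that the lone pair of the amino group could help as N4 departs, but that the four-centre character would stay. It reasoned that such a geometry would be poorly overlapped. The forecaster concluded that this would be no easy path. For the transition state it expected C3-C8 to be still long. It also expected C3-N4 to be stretched past a normal single bond and still short of severed. The forecaster reasoned that both partial bonds would stand midway between made and broken, and it judged that the transition state would be central.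

Now we turn to the calculation. Before any energy goes on the board, we settle what our numbers mean. Barriers are counted from the minimum at the reactant end of the path; unless something else is named they are given in electronic energy, in the gas phase, at M06-2X/def2-TZVP//B3LYP-D3(BJ)/def2-SVP. Is there a true saddle point on this path? The calculation locates it with a single imaginary frequency of 974i cm-1. How high is that pass? On the geometries optimised at B3LYP-D3(BJ)/def2-SVP, the saddle point's and those of the minima on both sides, the barrier in electronic energy above the minimum at the reactant end of the path in the gas phase comes to 95.6 kcal/mol at B3LYP-D3(BJ)/def2-SVP, 97.8 kcal/mol at ωB97M-V/def2-TZVP and 96.9 kcal/mol at M06-2X/def2-TZVP. The blind forecast of 52.0 kcal/mol for the barrier in electronic energy above the minimum at the reactant end of the path at M06-2X/def2-TZVP//B3LYP-D3(BJ)/def2-SVP in the gas phase was 44.9 kcal/mol too low.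

Where do the atoms sit at the top? Take C3-N4, the bond that must leave C3. The optimised structures take it from C3-N4 at 1.42 Å at the reactant end of the path to C3-N4 at 1.97 Å at the transition state. The forecast of 1.90 Å for C3-N4 was 0.07 Å too short, which counts as a hit.

Next comes the new bond on C3. For C3-C8 the two values to hold up are C3-C8 at 1.51 Å at the product end of the path and C3-C8 at 1.95 Å at the transition state. The forecast of 2.05 Å for C3-C8 was 0.10 Å too long, which counts as a hit.

On the other side of the ring, the optimised structures take C5-C8 from C5-C8 at 1.52 Å at the reactant end of the path to C5-C8 at 1.98 Å at the transition state.

That leaves the question of how far each bond has come, and for it we need one more definition. By bond order is meant the Wiberg bond order in the IAO basis, by charge the IAO charge, at B3LYP-D3(BJ)/def2-SVP. The saddle point carries a C3-C8 bond order of 0.39 at the transition state and a C5-N4 bond order of 2.31. For the two breaking bonds, the bond order of C5-C8 at the transition state, 0.38, and that of C3-N4, 0.37, are about the same. Set against the two ends of the path, C3-C8 has made 41% of its change in bond order at the transition state, and C5-C8 has made 61% of its change in bond order. On the bond to N4, C3-N4 has made 64% of its change in bond order. C5-C8 is further along than C3-C8 at the transition state. Over the whole ring, the three forming and breaking bonds have made 55% of their change in bond order on average at the transition state, and the calculation has a synchronicity of 0.87 at the transition state. The blind forecast that the transition state would be central holds: the saddle point is central.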